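In `C[S@@:8](=[O:1])[C:3](C)(C)[CH2:6]C1OCCO1>>C[S:8][OH:1].C[C:3](C)=[CH:6]C1OCCO1` I have to make H6-O1 and break H6-C6 and C3-S8. That is one bond to form and two to break. I read the left side. S8 holds O1 by a double bond. S8 also carries a methyl group and C3. C3 carries two further methyl groups and C6. C6 carries H6, a second hydrogen and the ring with two oxygens. Now the right side. The former H6 stands on O1 in `C[S:8][OH:1]`, where S8 keeps its methyl group. S8-O1 drops to a single bond, and C6-C3 rises to a double bond in `CC(C)=CC1OCCO1`. The step drawn here, read from left to right, is a sulfoxide syn elimination.

I have the step. Energies are what I lack. How high is its saddle point? How far does that number differ from level to level? And what energy lies between the two sides at each level? The saddle point and the minima on both sides were optimised at B3LYP-D3(BJ)/def2-SVP. Every other level here is a single point on those geometries. What follows is electronic energy at B3LYP-D3(BJ)/def2-SVP in the gas phase, with each barrier counted from the reactant at its lowest located minimum, wherever nothing else is named.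

I take the shifts one level at a time. I start with the same functional on another basis set. With B3LYP-D3(BJ)/def2-SVP as the reference, B3LYP-D3(BJ)/def2-TZVP//B3LYP-D3(BJ)/def2-SVP gives a barrier, counted from the reactant at its lowest located minimum, that is 5.9 kcal/mol higher, in electronic energy in the gas phase. Now I return to the basis set of the geometry and take another functional. With B3LYP-D3(BJ)/def2-SVP as the reference, PBE0-D3(BJ)/def2-SVP//B3LYP-D3(BJ)/def2-SVP gives a barrier, counted from the reactant at its lowest located minimum, that is 2.4 kcal/mol higher, in electronic energy in the gas phase. A third functional comes on that basis set. With B3LYP-D3(BJ)/def2-SVP as the reference, ωB97X-D/def2-SVP//B3LYP-D3(BJ)/def2-SVP gives a barrier, counted from the reactant at its lowest located minimum, that is 4.7 kcal/mol higher, in electronic energy in the gas phase. I keep this functional and change the basis set. With B3LYP-D3(BJ)/def2-SVP as the reference, ωB97X-D/6-311+G(d,p)//B3LYP-D3(BJ)/def2-SVP gives a barrier, counted from the reactant at its lowest located minimum, that is 6.2 kcal/mol higher, in electronic energy in the gas phase. The last level pairs a fourth functional with the basis set of my first shift. With B3LYP-D3(BJ)/def2-SVP as the reference, M06-2X/def2-TZVP//B3LYP-D3(BJ)/def2-SVP gives a barrier, counted from the reactant at its lowest located minimum, that is 10.0 kcal/mol higher, in electronic energy in the gas phase.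

Now the barriers themselves, in the same order. My anchor is the saddle point where it was optimised, and the calculation gives a 21.0 kcal/mol barrier above the reactant at its lowest located minimum, in electronic energy at B3LYP-D3(BJ)/def2-SVP in the gas phase. Next comes a 26.9 kcal/mol barrier above the reactant at its lowest located minimum, in electronic energy at B3LYP-D3(BJ)/def2-TZVP//B3LYP-D3(BJ)/def2-SVP in the gas phase. Then I write down a 23.4 kcal/mol barrier above the reactant at its lowest located minimum, in electronic energy at PBE0-D3(BJ)/def2-SVP//B3LYP-D3(BJ)/def2-SVP in the gas phase. After that stands a 25.7 kcal/mol barrier above the reactant at its lowest located minimum, in electronic energy at ωB97X-D/def2-SVP//B3LYP-D3(BJ)/def2-SVP in the gas phase. The fifth entry is a 27.2 kcal/mol barrier above the reactant at its lowest located minimum, in electronic energy at ωB97X-D/6-311+G(d,p)//B3LYP-D3(BJ)/def2-SVP in the gas phase. I close this row with a 31.0 kcal/mol barrier above the reactant at its lowest located minimum, in electronic energy at M06-2X/def2-TZVP//B3LYP-D3(BJ)/def2-SVP in the gas phase.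

One question remains, the energy between the two sides. I keep my order of levels. The anchor here is a reaction energy that comes to 16.4 kcal/mol between the separate, relaxed molecules of the two sides, in electronic energy at B3LYP-D3(BJ)/def2-SVP in the gas phase. Next comes a reaction energy that comes to 19.0 kcal/mol between the separate, relaxed molecules of the two sides, in electronic energy at B3LYP-D3(BJ)/def2-TZVP//B3LYP-D3(BJ)/def2-SVP in the gas phase. Then I write down a reaction energy that comes to 20.1 kcal/mol between the separate, relaxed molecules of the two sides, in electronic energy at PBE0-D3(BJ)/def2-SVP//B3LYP-D3(BJ)/def2-SVP in the gas phase. After that stands a reaction energy that comes to 15.6 kcal/mol between the separate, relaxed molecules of the two sides, in electronic energy at ωB97X-D/def2-SVP//B3LYP-D3(BJ)/def2-SVP in the gas phase. The fifth entry is a reaction energy that comes to 13.7 kcal/mol between the separate, relaxed molecules of the two sides, in electronic energy at ωB97X-D/6-311+G(d,p)//B3LYP-D3(BJ)/def2-SVP in the gas phase. My row ends with a reaction energy that comes to 18.5 kcal/mol between the separate, relaxed molecules of the two sides, in electronic energy at M06-2X/def2-TZVP//B3LYP-D3(BJ)/def2-SVP in the gas phase.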